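The groups at the reacting atoms can be read straight off the drawing: `N[CH:6]([N:3]=[O:1])[CH:5]=O>>N/[CH:6]=[N+:3](\[O-:1])[CH:5]=O`. Sorted by what happens to the bonds, this step stands with steps that start from one molecule, from a public data set, recomputed alike, in which likewise a carbon-nitrogen bond forms, a carbon-carbon bond breaks, a carbon-nitrogen single bond becomes a double bond and a nitrogen-oxygen double bond becomes a single bond. The class takes in which changing bonds share an atom and leaves out all else in a structure; in size the members go up to 9 non-hydrogen atoms. The reactant is a small open-chain molecule built around one carbon, C6. That carbon carries four things: an amino group, one hydrogen, a nitroso group attached through N3, and a formyl group attached through C5. N3 has two neighbours, C6 and O1, and its link to O1 is drawn as a double bond. C5 has its own doubly bonded oxygen and its hydrogen, and C6-C5 is its one link to the rest of the molecule. In this step C6-C5 breaks and C5-N3 forms, which carries the formyl group from the carbon to the neighbouring nitrogen. In the same step C6-N3 rises to a double bond and N3-O1 drops to a single bond. The product is a nitrone: N3 now bears the formyl group and a formal positive charge, O1 bears a formal negative charge, and C6 bears the amino group, its hydrogen and the new double bond to N3. Both barriers are electronic energies in the gas phase, counted from the minimum at the reactant end of the path, on geometries from B3LYP-D3(BJ)/def2-SVP. 16.3 kcal/mol at B3LYP-D3(BJ)/def2-SVP, 20.3 kcal/mol at ωB97M-V/def2-TZVP: this step's barrier moves by +4.0 kcal/mol between the two. In its class, 33 steps computed alike, the same change comes to +4.0 kcal/mol in the median and to between +2.6 kcal/mol and +5.7 kcal/mol in eight of ten: this step lies inside that span. For a next step of this class computed alike, add the class's median to its barrier at B3LYP-D3(BJ)/def2-SVP and allow 1.7 kcal/mol either way for the barrier at ωB97M-V/def2-TZVP: eight of ten or more of the counted steps lay inside. If nothing is added, this step's barrier at B3LYP-D3(BJ)/def2-SVP is 4.0 kcal/mol off the one at ωB97M-V/def2-TZVP; the class's median added gives a sum of 20.3 kcal/mol, 0.0 kcal/mol away: within the allowance. This step is one of the 33 steps counted.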